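`c1ccc([C:4]#[N+:8][CH2-:7])cc1.C1[CH:3]=[CH:2]1`

A phenyl group sits on C4 and two hydrogens sit on C7 in the reaction as drawn, `c1ccc([C:4]#[N+:8][CH2-:7])cc1.C1[CH:3]=[CH:2]1>>c1ccc([C:4]2=[N:8][CH2:7][C@@H:2]3C[C@H:3]23)cc1`. The step drawn here, read from left to right, is a 1,3-dipolar cycloaddition of a nitrile ylide to an alkene. The nitrile ylide `c1ccc([C:4]#[N+:8][CH2-:7])cc1` is a chain of three reacting atoms, C4, N8 and C7. C4 is joined to the phenyl ring and carries a triple bond to N8. N8 bears the formal positive charge and has a single bond to C7, which bears the formal negative charge. No hydrogen sits on C4 or on N8. The alkene `C1[CH:3]=[CH:2]1` is cyclopropene, a three-membered ring of C2, C3 and one unlabelled methylene carbon. C2 and C3 are joined by the double bond of the ring, each carries one hydrogen, and each has a single bond to that methylene carbon. These two reacting atoms carry no group beyond the ring itself. Two bonds form, both between the partners: C4-C3 forms at the phenyl-bearing end of the ylide, and C7-C2 forms at its methylene end. C3-C2 drops to a single bond. The product `c1ccc([C:4]2=[N:8][CH2:7][C@@H:2]3C[C@H:3]23)cc1` has a new five-membered ring of C4, N8, C7, C2 and C3, which shares C2 and C3 with the three-membered ring. In it C4 bears the phenyl group and a double bond to N8, C7 is a methylene carbon between N8 and C2, and C2 and C3 each keep one hydrogen and are drawn as stereocentres. The product carries no formal charge.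

Counted from the complex of the two partners: electronic energies, gas phase, geometries from B3LYP-D3(BJ)/def2-SVP throughout. Counted from the separated molecules this step's barrier at B3LYP-D3(BJ)/def2-SVP is negative, -1.2 kcal/mol: the two first bind to a complex 4.1 kcal/mol below them, and the saddle point still lies below where they started; so the barriers here count from that complex. One caution: in a basis of this size each partner borrows the other's basis functions once the two are close, which lowers the complex and the transition state by a few kcal/mol against the separated molecules (basis-set superposition). This step's barrier is 2.9 kcal/mol at B3LYP-D3(BJ)/def2-SVP and 4.5 kcal/mol at ωB97M-V/def2-TZVP: it moves by +1.6 kcal/mol. Among the 193 steps of its class computed alike the median move is +1.3 kcal/mol; between +0.5 kcal/mol and +1.9 kcal/mol lie eight of ten: this step lies inside that span. In eight of ten or more of these steps the class's median, added to the barrier at B3LYP-D3(BJ)/def2-SVP, gave the barrier at ωB97M-V/def2-TZVP to within 0.8 kcal/mol: on a next step of the class computed alike allow for that much. On this step itself 2.9 kcal/mol with the median added gives 4.2 kcal/mol, 0.3 kcal/mol from the 4.5 kcal/mol at ωB97M-V/def2-TZVP: within that allowance; with nothing added the two barriers lie 1.6 kcal/mol apart; this step is itself among the 193 steps counted.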